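`COC/[C:4](=[N:3]\C)[CH:1]=[C:6](C)[CH3:5]>>COC/[C:4]([NH:3]C)=[CH:1]/[C:6](C)=[CH2:5]`

`C/[N:3]=[C:4](\C#N)[CH:1]=[C:6](C)[CH3:5]>>C[NH:3]/[C:4](C#N)=[CH:1]\[C:6](C)=[CH2:5]`

The two reactions shown share their class: either one, taken from left to right as drawn, is a [1,5] sigmatropic shift of hydrogen from a methyl group, cis to the imine carbon and facing the lone pair of nitrogen, to the nitrogen of a 1-azadiene, giving a dienamine.

One group separates the two reactions: where the methoxymethyl member carries a methoxymethyl group on C4, the cyano member carries a cyano group. On the left-hand side of each reaction stands the imine: N3, with its methyl group, is double-bonded to C4, and C4 is joined to C1. C1 is double-bonded to C6, and C6 carries two methyl groups, one of them C5, which holds H5. On the right-hand side of each stands the dienamine, with the former H5 on N3 and a methylene end at C5. For both members the right-hand side has the new bond H5-N3, and H5-C5 is gone. C5-C6 rises to a double bond, and so does C1-C4. C6-C1 drops to a single bond, and so does C4-N3. The changed group stands directly on C4 on each side, an atom whose bonds change. On the left-hand side that atom is the imine carbon; on the right-hand side it is an alkene carbon that also bears N3. The group is one atom away from N3 and from C1, and C5 lies further off, with C1 and C6 in between.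

Two reaction energies within 1.0 kcal/mol of each other are too close to call; otherwise the more negative one is named as the lower; the structures of reactants and products were optimised once, at B3LYP-D3(BJ)/def2-SVP, and both levels use them; either member's reaction energy is a difference between the reactant and the product, each at its lowest located minimum: right-hand side less left-hand side; the four reaction energies are electronic energies, computed for the gas phase.

The methoxymethyl member's reaction energy at B3LYP-D3(BJ)/def2-SVP amounts to -0.5 kcal/mol, the cyano member's to 1.8 kcal/mol; the two differ by 2.3 kcal/mol, with the methoxymethyl member the lower.

The methoxymethyl member has a reaction energy of 0.5 kcal/mol at ωB97M-V/def2-TZVP, the cyano member one of 2.8 kcal/mol, so that the methoxymethyl member lies 2.3 kcal/mol lower.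

On paper, the cyano member's reaction forwards and the methoxymethyl member's backwards add up to an exchange, whose energy is the cyano member's reaction energy less the methoxymethyl member's.

The shifts from B3LYP-D3(BJ)/def2-SVP to ωB97M-V/def2-TZVP are +1.0 kcal/mol (the methoxymethyl member) and +1.0 kcal/mol (the cyano member): the difference stays at +2.3 kcal/mol, the same to the tenth.

From 135 reactions of this class 163 pairs were formed and counted: by size, reaction energies shift by 0.9 kcal/mol in the median and differences change by 0.7 kcal/mol; eight in ten differences change by no more than 1.6 kcal/mol; of 108 pairs with a lower member at B3LYP-D3(BJ)/def2-SVP, that member is still the lower at ωB97M-V/def2-TZVP in 87, the other one in 3, and the call is too close in 18; the pairs counted for the class include this pair.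

Given a further pair from this class, take the difference at ωB97M-V/def2-TZVP to be its value at B3LYP-D3(BJ)/def2-SVP: within 1.6 kcal/mol of that value eight times out of ten; the lower member stays the lower in 87 of 108 pairs that can be ranked; single reaction energies are shifted more, but less than twice as much: 0.9 kcal/mol against 0.7 kcal/mol in the median; whether either level is right in itself, these counts do not say.

In this pair the difference is the same to the tenth at both settings, within the rule's 1.6 kcal/mol; the ranking is the same both times: the methoxymethyl member lies lower at B3LYP-D3(BJ)/def2-SVP and at ωB97M-V/def2-TZVP.

How often such an estimate holds was counted on some computed cases of the class; for further cases it may hold less often.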